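Bonds that change in `Fc1c(F)c(F)c(-c2ccc[c:5]([N:9]=[N+:4]=[N-:8])[n:1]2)c(F)c1F>>Fc1c(F)c(F)c(-c2ccc[c:5]3[n:9][n:4][n:8][n:1]23)c(F)c1F`: N1-N8 is the one new bond, C5-N9 gains double-bond character, and N4-N8 is the third bond that changes. No bond breaks outright.

Start with who is who. The reactant is one molecule, a pyridine ring carrying two substituents. N1 is the ring nitrogen. C5 is the ring carbon next to it and carries the azido group, a chain of three nitrogens running N9, N4, N8. N9 is the atom bonded to C5, N4 stands in the middle with the formal plus charge, and N8 is the end atom with the formal minus charge. On the other side of N1 comes the ring carbon bearing the pentafluorophenyl group, and the three remaining ring carbons each carry a hydrogen.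

Now read across to the product. N8 bonds to N1, so the chain closes on itself: C5, N9, N4, N8 and N1 make a five-membered ring, a tetrazole ring, and it shares N1 and C5 with the six-membered ring. N1 ends up bonded to three atoms: C5, N8 and the carbon bearing the pentafluorophenyl group. Nothing leaves and nothing comes in, so reactant and product are isomers, and the formal charges of the azido group are gone as drawn. None of the bonds of the pentafluorophenyl group changes.

What I want from this step is the height of its saddle point.

Each number in a solvent rests on single points at the gas-phase geometries, in electronic energy at B3LYP-D3(BJ)/def2-SVP, and is set against the gas phase; the barrier is counted from the minimum at the reactant end of the path; up to 0.5 kcal/mol counts as about the same.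

For this ring closure the calculation finds a barrier of 20.9 kcal/mol in the gas phase.

The atom that has to find a new partner here is N8, and its partner is N1.

Acetonitrile lowers the barrier by 1.4 kcal/mol in the conductor-like model and lowers it by 2.4 kcal/mol in SMD.

Toluene lowers the barrier by 0.7 kcal/mol in the conductor-like model and lowers it by 1.4 kcal/mol in SMD.

Of the two solvents in the conductor-like model, acetonitrile gives the lower barrier, by 0.7 kcal/mol.

By charge is meant the IAO charge.

The labelled atoms are the ring nitrogen N1, the ring carbon C5 and the three azido nitrogens N9, N4 and N8, and the bonds that change at them are N1-N8, C5-N9 and N4-N8.

At the transition state the labelled atoms bear 0.37 e less charge, signs aside, than at the reactant end of the path.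

Of every 100 steps computed alike whose labelled atoms bear over 0.10 e less charge, signs aside, at the transition state, acetonitrile in the conductor-like model lowers the barrier in 31, leaves it about the same in 36 and raises it in 33: this step is one of the 31 with the lower barrier; in SMD acetonitrile lowers this step's barrier.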